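In `C[C:1]1(C)[CH:4]=[CH:6][C:9](C2CC2)=[CH:8][S:5]1>>C[C:1](C)=[CH:4]/[CH:6]=[C:9](/C1CC1)[CH:8]=[S:5]`, two methyl groups sit on C1, the saturated ring carbon bonded to S5, and a cyclopropyl group sits on C9, the ring neighbour of C8.

As drawn, from left to right, this step is a six-electron ring opening of a 2H-thiopyran, in which the bond from sulfur to the saturated ring carbon breaks, to an open-chain thiocarbonyl compound with a cis middle double bond.

Which bonds change as drawn? S5-C1 breaks. S5-C8 rises to a double bond, C1-C4 rises to a double bond and C6-C9 rises to a double bond. C4-C6 drops to a single bond and C9-C8 drops to a single bond.

What should the groups do to the energy? The forecaster reasoned that the two methyl groups would weaken the S5-C1 bond and stabilise the new C1-C4 double bond. It expected both effects to reduce the barrier and the reaction energy. The forecaster judged that the barrier should stay below that of a purely carbon ring, since the carbon-sulfur bond would be weak. A carbon-sulfur double bond was also expected to be weak, so the open-chain product should lie above the ring. The forecaster reasoned that the methyl groups would narrow that gap.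

How high is the saddle point? Barriers are counted from the reactant at its lowest located minimum; unless something else is named they are given in electronic energy, in the gas phase, at ωB97M-V/def2-TZVP//B3LYP-D3(BJ)/def2-SVP. The saddle point stands at a 32.9 kcal/mol barrier in electronic energy above the reactant at its lowest located minimum at ωB97M-V/def2-TZVP//B3LYP-D3(BJ)/def2-SVP in the gas phase. Concerning the height of this climb, the blind forecast of 28.0 kcal/mol for the barrier in electronic energy above the reactant at its lowest located minimum at ωB97M-V/def2-TZVP//B3LYP-D3(BJ)/def2-SVP in the gas phase came out 4.9 kcal/mol too low.

What do the other kinds of energy show? Zero-point energy brings a 31.4 kcal/mol barrier in electronic energy with zero-point energy above the reactant at its lowest located minimum at ωB97M-V/def2-TZVP//B3LYP-D3(BJ)/def2-SVP in the gas phase. For enthalpy the calculation has a 31.5 kcal/mol barrier in enthalpy above the reactant at its lowest located minimum at ωB97M-V/def2-TZVP//B3LYP-D3(BJ)/def2-SVP in the gas phase. Free energy shows a 30.9 kcal/mol barrier in free energy (harmonic, 1 atm) above the reactant at its lowest located minimum at ωB97M-V/def2-TZVP//B3LYP-D3(BJ)/def2-SVP in the gas phase.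

The treatment of low modes after Grimme gives each vibration an entropy between that of a harmonic oscillator and that of a free rotor, closer to the rotor the softer the vibration, while zero-point energy and enthalpy stay harmonic. That treatment yields a 31.0 kcal/mol barrier in free energy (low modes after Grimme, 1 atm) above the reactant at its lowest located minimum at ωB97M-V/def2-TZVP//B3LYP-D3(BJ)/def2-SVP in the gas phase. Under the other standard state stand a 30.9 kcal/mol barrier in free energy (harmonic, 1 M) above the reactant at its lowest located minimum at ωB97M-V/def2-TZVP//B3LYP-D3(BJ)/def2-SVP in the gas phase and a 31.0 kcal/mol barrier in free energy (low modes after Grimme, 1 M) above the reactant at its lowest located minimum at ωB97M-V/def2-TZVP//B3LYP-D3(BJ)/def2-SVP in the gas phase.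

From where else can the count start? The end of the path is a starting point of its own, and from there the calculation has a 32.8 kcal/mol barrier in electronic energy above the minimum at the reactant end of the path at ωB97M-V/def2-TZVP//B3LYP-D3(BJ)/def2-SVP in the gas phase.

Where does the step lead? The step has a reaction energy in electronic energy between the minima at the two ends of the path at ωB97M-V/def2-TZVP//B3LYP-D3(BJ)/def2-SVP in the gas phase that comes to 25.8 kcal/mol. The same two minima show a reaction energy in electronic energy between the minima at the two ends of the path at B3LYP-D3(BJ)/def2-SVP in the gas phase that comes to 19.6 kcal/mol. The calculation also holds a reaction energy in electronic energy between the separate, relaxed molecules of the two sides at ωB97M-V/def2-TZVP//B3LYP-D3(BJ)/def2-SVP in the gas phase that comes to 17.6 kcal/mol. The blind forecast of 8.0 kcal/mol for the reaction energy in electronic energy between the separate, relaxed molecules of the two sides at ωB97M-V/def2-TZVP//B3LYP-D3(BJ)/def2-SVP in the gas phase came out 9.6 kcal/mol too low.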